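I start where the forecaster started. The forecaster thought of a ring opening on seeing `[o:3]1[cH:6][cH:7][nH:4]1`. The drawn ring has four atoms: O3, C6, C7 and N4, and N4 carries a hydrogen. The product is the open chain `[H]/[N:4]=[CH:7]\[CH:6]=[O:3]`. One bond breaks, N4-O3. Nothing new forms. I commit to that reading and go on.

Now the forecaster's reasoning toward a barrier. The forecaster judged the nitrogen-oxygen bond to be weak, since it pictured the lone pairs on the two atoms pushing against each other. Stretching that bond should therefore cost little energy. The forecaster reasoned that the open product would gain two strong double bonds in conjugation. The step was expected to release a great deal of energy. The forecaster concluded that the barrier should lie below that of the all-carbon analogue.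

Next, the geometry it pictured. The forecaster expected the breaking bond to be stretched at the saddle point but still partly intact. On the place of the saddle point along the path, the forecaster thought of something between early and central, and it guessed central.

That is all I can get from the structures. Now I turn to the calculation, one item at a time.

I take the breaking bond as my opening item. The optimised ring has an N4-O3 distance of 1.46 Å at the reactant end of the path. At the saddle point, where the reacting atoms form a ring of four atoms, I find an N4-O3 distance of 1.88 Å at the transition state. On this length, the forecast of 1.95 Å for N4-O3 came out 0.07 Å too long, which counts as a hit.

How far has the ring come by then? A convention is needed before I answer: the charges are IAO charges and the bond orders are of Wiberg's kind, in the IAO basis, at B3LYP-D3(BJ)/def2-SVP. The saddle point shows an N4-O3 bond order of 0.68 at the transition state, and N4-O3 has covered 34% of the way to its product bond order. Around the rest of the ring I read an N4-C7 bond order of 1.26, a C6-C7 bond order of 1.56 and a C6-O3 bond order of 1.32. For the oxygen, the computed values are a charge of -0.26 e on O3 at the reactant end of the path and a charge of -0.34 e on O3 at the transition state. For the nitrogen, they are a charge of -0.17 e on N4 at the reactant end of the path and a charge of -0.20 e on N4 at the transition state. The path runs in one stage. As to where the saddle point lies, the blind forecast that the transition state would be central does not hold: the transition state is early.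

Only the energies remain. I fix the convention once: what follows is electronic energy at ωB97M-V/def2-TZVP on geometries from B3LYP-D3(BJ)/def2-SVP in the gas phase wherever nothing else is named, with each barrier counted from the minimum at the reactant end of the path. The two ends of the path are separated by a reaction energy in electronic energy between the minima at the two ends of the path at ωB97M-V/def2-TZVP//B3LYP-D3(BJ)/def2-SVP in the gas phase that comes to -56.3 kcal/mol. How high is the climb? The geometry level itself yields a barrier in electronic energy above the minimum at the reactant end of the path at B3LYP-D3(BJ)/def2-SVP in the gas phase that comes to 21.1 kcal/mol. A second functional returns a barrier in electronic energy above the minimum at the reactant end of the path at M06-2X/def2-TZVP//B3LYP-D3(BJ)/def2-SVP in the gas phase that comes to 26.7 kcal/mol. The value I keep is a barrier in electronic energy above the minimum at the reactant end of the path at ωB97M-V/def2-TZVP//B3LYP-D3(BJ)/def2-SVP in the gas phase that comes to 23.6 kcal/mol. The blind forecast of 22.0 kcal/mol for the barrier in electronic energy above the minimum at the reactant end of the path at ωB97M-V/def2-TZVP//B3LYP-D3(BJ)/def2-SVP in the gas phase came out 1.6 kcal/mol too low, which counts as a hit.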